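The forecaster could see the structures, the bonds that change, the level and the medium; it could see no number from the calculation. The reaction as drawn is `c1ccc(cc1C(=O)C)-n1nnc2c1nc(C)n[c:6]2[Cl:5].C[S-:2]>>c1(cccc(-n2c3nc(C)n[c:6]([S:2]C)c3nn2)c1)C(C)=O.[Cl-:5]`.

The substrate holds a six-membered ring with two nitrogens, fused to a five-membered ring with three nitrogens. One nitrogen of the five-membered ring bears a phenyl ring, and an acetyl group stands meta on that phenyl ring. C6 lies in the six-membered ring and bears Cl5. The methanethiolate carries its negative charge on S2. Between the two sides, C6-S2 forms and C6-Cl5 breaks.

The step is an attack of an anion at an aromatic carbon that bears a halogen.

What should the barrier be? The forecaster reasoned that the fused ring system was very electron-poor. It thought the acetyl group would help by induction. The forecaster assumed that in the gas phase the anion would lie beside the ring before any bond changed. It judged that the cost would come from disturbing the pyrimidine ring and from the partial loss of the charge localised on sulfur.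

What should the two bonds look like at the transition state? The forecaster expected sulfur to be well engaged with C6. It expected C6-Cl5 to be stretched because the ring would absorb the charge while the chloride would only be beginning to depart.

How high is the barrier in the calculation? The source of both geometries and energies is OrbMol v2, which is a neural network potential. Barriers start from the partners' complex, as gas-phase electronic energy. The step has a barrier that comes to 8.7 kcal/mol. The blind forecast of 6.0 kcal/mol for the barrier lies 2.7 kcal/mol under the calculated value. Only one starting arrangement and conformer of the partners was followed.

What does the step yield in energy? The computation yields a -33.6 kcal/mol reaction energy from start to end of the path, with the products still together as one complex.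

How does the bond to sulfur look? GFN2-xTB gave charges and Wiberg bond orders. The computed structure shows C6-S2 measuring 2.90 Å in the transition state. The forecast of 2.20 Å for C6-S2 is 0.70 Å shorter than the calculated value. The product shows C6-S2 measuring 1.75 Å at the end of the path. The saddle point carries a bond order of 0.18 for C6-S2 at the saddle point.

And the bond to chlorine? The saddle point carries a bond order of 0.98 for C6-Cl5. The reactant shows C6-Cl5 at 1.73 Å at the path's reactant end, and the saddle point shows C6-Cl5 of length 1.72 Å at the saddle. The forecast of 1.90 Å for C6-Cl5 is 0.18 Å longer than the calculated value. The potential was fitted to ωB97M-V/def2-TZVPD. To match DFT on like steps, the energy of the saddle point was lowered by three tenths of a kcal/mol.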